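`CC(=O)OC[C@@:4]1(c2ccccc2)[CH2:9][C:8](=O)[O:1]1`

Bonds to keep straight here are C4-C9, O1-C8, C8-C9 and C4-O1, all four in the ring of the left-hand structure of `CC(=O)OC[C@@:4]1(c2ccccc2)[CH2:9][C:8](=O)[O:1]1>>CC(=O)OC[C:4](c1ccccc1)=[O:1].O=[C:8]=[CH2:9]`. The step drawn here, read from left to right, is a [2+2] cycloreversion of a beta-lactone to a ketene and a carbonyl compound.

The reactant is one molecule with a ring of four atoms: O1, C4, C9 and C8 in that order, with C8 closing back onto O1. C8 is the lactone carbonyl carbon, so besides its two ring bonds it carries an exocyclic doubly bonded oxygen. C9 is a ring methylene with two hydrogens, bonded to C4 and C8. C4 has four neighbours that are not hydrogen: O1, C9, a phenyl group and the methylene of an acetoxymethyl arm. It is the one stereocentre of the molecule. That arm is an acetate ester joined to C4 through its methylene, and the ester group and the phenyl ring are drawn unchanged on both sides of the arrow.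

The ring is cut across two opposite sides. C4-C9 breaks. O1-C8 breaks. O1 remains bonded to C4, and C9 remains bonded to C8. C4-O1 rises to a double bond, and C8-C9 rises to a double bond. Two molecules stand on the right. One is a ketone, with C4 now a carbonyl carbon bearing the phenyl group and the acetoxymethyl arm, and no stereocentre left. The other is ketene, with its methylene C9 doubly bonded to C8, which keeps its oxygen.

On geometries from B3LYP-D3(BJ)/def2-SVP throughout: electronic energies in the gas phase, with barriers from the reactant at its lowest located minimum. -1.8 kcal/mol: by so much this step's barrier moves from B3LYP-D3(BJ)/def2-SVP, 47.3 kcal/mol, to B3LYP-D3(BJ)/def2-TZVP, 45.5 kcal/mol. Among the 161 steps of its class computed alike the median move is -2.7 kcal/mol; between -3.6 kcal/mol and -2.3 kcal/mol lie eight of ten: this step lies over the upper end of that span. Add the class's median to a barrier at B3LYP-D3(BJ)/def2-SVP: in eight of ten or more of these steps the sum lay within 0.9 kcal/mol of the barrier at B3LYP-D3(BJ)/def2-TZVP; on a next step of the class allow for as much. On this step itself 47.3 kcal/mol with the median added gives 44.6 kcal/mol, 0.9 kcal/mol from the 45.5 kcal/mol at B3LYP-D3(BJ)/def2-TZVP: within that allowance. B3LYP-D3(BJ)/def2-TZVP puts this step's barrier too low: on the same geometries ωB97M-V/def2-TZVP gives 55.2 kcal/mol.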